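For the step `CCO[C:4]1=[C:1](Cl)[CH2:6][N:7]=[N:8][CH2:5]1>>CCO[C:4]([C:1](Cl)=[CH2:6])=[CH2:5].[N:7]#[N:8]`, which bonds change, how high is the barrier, and where on the path does the transition state lie?

The reactant is a six-membered ring of four carbons and two nitrogens. Chlorine sits on C1 and the ethoxy group sits on C4, and these two carbons share the ring's carbon-carbon double bond. Next to C1 stands the methylene carbon C6, and next to C4 stands the methylene carbon C5. C6 is bonded to N7, C5 is bonded to N8, and N7 and N8 share a double bond. The two methylene groups thus link the carbon-carbon double bond to the nitrogen-nitrogen double bond. The two halves of the ring differ: C6 has the chlorine-bearing carbon as its neighbour, whereas C5 has the ethoxy-bearing carbon as its neighbour.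

As drawn, from left to right, this step is a retro-Diels-Alder loss of dinitrogen from a 3,6-dihydropyridazine to a diene.

Comparing the two sides of the arrow, C6-N7 and C5-N8 break, and N7 and N8 leave as dinitrogen. The double bond N8-N7 of the ring becomes a triple bond. C6-C1 rises to a double bond, C4-C5 rises to a double bond, and C1-C4 drops to a single bond. What remains is an open chain of four carbons with two carbon-carbon double bonds, with the chlorine still on C1 and the ethoxy group still on C4.

Several things remain open. How high is the barrier on the way from the ring to these two molecules? Where on the path does the transition state lie? How many stages does the path have? And how long are the two breaking bonds at points along the way?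

For the energies, unless something else is named, an energy here is an electronic energy at B3LYP-D3(BJ)/def2-SVP in the gas phase, and a barrier is counted from the minimum at the reactant end of the path. For the bonds, the bond orders are of Wiberg's kind, in the IAO basis and the charges are IAO charges.

The place to begin is with the two ring bonds to nitrogen, C6-N7 and C5-N8, near the start of the stretch in which the bonds change. 1% into the stretch of the path in which the bonds change, the electronic energy at B3LYP-D3(BJ)/def2-SVP in the gas phase stands at 3.8 kcal/mol above the minimum at the reactant end of the path; C6-N7 is 1.54 Å long (bond order 0.91), C5-N8 is 1.56 Å long (0.90).

Next comes the top of the path. How high does it stand? The calculation finds a 10.6 kcal/mol barrier in electronic energy above the minimum at the reactant end of the path at B3LYP-D3(BJ)/def2-SVP in the gas phase. Right beside it stands a 13.2 kcal/mol barrier in electronic energy above the minimum at the reactant end of the path at ωB97M-V/def2-TZVP//B3LYP-D3(BJ)/def2-SVP in the gas phase.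

And where does this saddle point lie? The transition state lies at 28% of the stretch of the path in which the bonds change. Judged by how far the bond changes have come, the transition state is early. As for the number of stages, the path has a single stage.

Past the saddle point, the same two bonds to nitrogen are the ones to read again, this time with dinitrogen and the carbon chain in view. 77% into the stretch of the path in which the bonds change, the electronic energy at B3LYP-D3(BJ)/def2-SVP in the gas phase stands at 14.9 kcal/mol below the minimum at the reactant end of the path; C6-N7 is 2.30 Å long (bond order 0.10), C5-N8 is 2.34 Å long (0.10). The point at 77% of that stretch is not the path's end: its energy stands 20.3 kcal/mol above the minimum at the product end of the path. The step as a whole has a reaction energy of -35.2 kcal/mol in electronic energy between the minima at the two ends of the path at B3LYP-D3(BJ)/def2-SVP in the gas phase.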